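Two bonds have to break in `C[C@@:7]1(CC#N)[CH2:4][N:6]1[N:9]=O>>C[C:7](CC#N)=[CH2:4].O=[N+:9]=[N-:6]`: C7-N6 and C4-N6. No new pair of atoms gets joined. The reactant holds a three-membered ring. C7 carries a methyl group and a methylene with the cyano group, and C4 is the ring methylene. N6 carries the nitroso group through N9. The ring opens, and N6 leaves with N9 and the oxygen. C7 and C4 remain with the carbon chain. C7-C4 rises to a double bond. N6-N9 rises to a double bond.

As drawn, from left to right, this step is a cheletropic loss of nitrous oxide from an N-nitrosoaziridine.

How high is the saddle point between the two ends? Which number do I mean when I say the barrier? How far does that number move when I change the kind of energy, and how far when I change the level? Where does the step end?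

I fix my convention now. What follows is electronic energy at ωB97M-V/def2-TZVP on geometries from B3LYP-D3(BJ)/def2-SVP in the gas phase wherever nothing else is named, with each barrier counted from the reactant at its lowest located minimum. Bare electronic energy is my starting point, and the calculation gives a barrier in electronic energy above the reactant at its lowest located minimum at ωB97M-V/def2-TZVP//B3LYP-D3(BJ)/def2-SVP in the gas phase that comes to 28.5 kcal/mol for this saddle point.

Now I add the terms one kind at a time. With zero-point energy included, I have a barrier in electronic energy with zero-point energy above the reactant at its lowest located minimum at ωB97M-V/def2-TZVP//B3LYP-D3(BJ)/def2-SVP in the gas phase that comes to 26.7 kcal/mol. Thermal terms bring me to enthalpy, where I get a barrier in enthalpy above the reactant at its lowest located minimum at ωB97M-V/def2-TZVP//B3LYP-D3(BJ)/def2-SVP in the gas phase that comes to 26.8 kcal/mol. The free energy of activation is the gap in Gibbs energy between the saddle point and the reactant, at a stated temperature and standard state. The harmonic treatment gives a barrier in free energy (harmonic, 1 atm) above the reactant at its lowest located minimum at ωB97M-V/def2-TZVP//B3LYP-D3(BJ)/def2-SVP in the gas phase that comes to 26.3 kcal/mol. Changing the standard state, I find a barrier in free energy (harmonic, 1 M) above the reactant at its lowest located minimum at ωB97M-V/def2-TZVP//B3LYP-D3(BJ)/def2-SVP in the gas phase that comes to 26.3 kcal/mol. Treating the low modes differently, I reach a barrier in free energy (low modes after Grimme, 1 atm) above the reactant at its lowest located minimum at ωB97M-V/def2-TZVP//B3LYP-D3(BJ)/def2-SVP in the gas phase that comes to 26.5 kcal/mol. With that treatment at the other standard state, I have a barrier in free energy (low modes after Grimme, 1 M) above the reactant at its lowest located minimum at ωB97M-V/def2-TZVP//B3LYP-D3(BJ)/def2-SVP in the gas phase that comes to 26.5 kcal/mol.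

Now I keep the geometries and change the level alone. The barrier in electronic energy above the reactant at its lowest located minimum in the gas phase, always with the saddle point and the minima on both sides as optimised at B3LYP-D3(BJ)/def2-SVP, comes to 24.5 kcal/mol at B3LYP-D3(BJ)/def2-SVP, 29.9 kcal/mol at M06-2X/def2-TZVP, 32.0 kcal/mol at ωB97X-D/def2-SVP, 28.4 kcal/mol at ωB97X-D/def2-TZVP and 28.5 kcal/mol at ωB97M-V/def2-TZVP. Against the level that made the geometries, I take each shift in turn. I note that in electronic energy in the gas phase, the change from B3LYP-D3(BJ)/def2-SVP to M06-2X/def2-TZVP//B3LYP-D3(BJ)/def2-SVP raises the barrier, counted from the reactant at its lowest located minimum, by 5.4 kcal/mol. Next, in electronic energy in the gas phase, the change from B3LYP-D3(BJ)/def2-SVP to ωB97X-D/def2-SVP//B3LYP-D3(BJ)/def2-SVP raises the barrier, counted from the reactant at its lowest located minimum, by 7.5 kcal/mol. Last, in electronic energy in the gas phase, the change from B3LYP-D3(BJ)/def2-SVP to ωB97X-D/def2-TZVP//B3LYP-D3(BJ)/def2-SVP raises the barrier, counted from the reactant at its lowest located minimum, by 3.9 kcal/mol.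

Now the far end of the path. I find a reaction energy of -26.6 kcal/mol in electronic energy between the minima at the two ends of the path at B3LYP-D3(BJ)/def2-SVP in the gas phase. I also find a reaction energy of -23.9 kcal/mol in electronic energy between the minima at the two ends of the path at ωB97M-V/def2-TZVP//B3LYP-D3(BJ)/def2-SVP in the gas phase.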